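In `O=[N+]([O-])c1cccc(/[CH:6]=[CH:4]/[CH2:1][O:5][C:7](C(Cl)(Cl)Cl)=[NH:3])c1>>O=[N+]([O-])c1cccc([C@@H:6]([NH:3][C:7](C(Cl)(Cl)Cl)=[O:5])[CH:4]=[CH2:1])c1`, the reacting atoms on the left-hand side carry two groups worth naming: a trichloromethyl group on C7 and, on C6, a benzene ring with a nitro group meta to the chain.

The step drawn here, read from left to right, is a [3,3]-sigmatropic rearrangement of an allylic imidate to an amide (the Overman type).

The left-hand molecule is the imidate. C7 is double-bonded to N3 and single-bonded to O5, and N3 carries one hydrogen. O5 links C7 to C1, a methylene carbon, and C1 is bonded to C4. C4 and C6 share a carbon-carbon double bond, drawn trans, with one hydrogen on each. The six atoms N3, C7, O5, C1, C4 and C6 make an open chain, and its two ends, N3 and C6, have no bond to each other in this molecule.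

The right-hand molecule is the amide. N3-C6 is the new bond, and O5-C1 is lost. C7-O5 rises to a double bond, which makes C7 a carbonyl carbon, and N3-C7 drops to a single bond. N3 is bonded to C6, C7 and one hydrogen. C4-C6 drops to a single bond, and C1-C4 rises to a double bond, which gives a vinyl group on C6 with C1 as its methylene end. C6 bears four different groups: hydrogen, the nitrophenyl ring, N3 and C4. That makes C6 a stereocentre, drawn as a single configuration; the left-hand molecule has no stereocentre.

The energies are electronic, in the gas phase; by reaction energy is meant the difference between the reactant and the product, each at its lowest located minimum; the geometries come from B3LYP-D3(BJ)/def2-SVP and stay the same at both levels.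

At B3LYP-D3(BJ)/def2-SVP this step's reaction energy is -15.3 kcal/mol; at B3LYP-D3(BJ)/def2-TZVP it is -13.6 kcal/mol: a shift of +1.7 kcal/mol.

Among the 279 steps counted for this class, the shift has a median of +1.6 kcal/mol, eight of ten from +0.6 kcal/mol to +2.5 kcal/mol; among those counted, this step lies inside that span.

As to a further step of the class, add 1.6 kcal/mol to the value at B3LYP-D3(BJ)/def2-SVP, and the result estimates its reaction energy at B3LYP-D3(BJ)/def2-TZVP, allowing 1.0 kcal/mol (how far the span above reaches from its median); what the margin covers is the shift's spread among the counted steps, not the error of either level.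

This step by the rule: -15.3 kcal/mol plus 1.6 kcal/mol comes to -13.7 kcal/mol; the value computed at B3LYP-D3(BJ)/def2-TZVP is -13.6 kcal/mol, a gap of 0.1 kcal/mol, inside the margin.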